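Which bonds have to be made, and which broken, and between which labelled atoms? Read them off the step as drawn: `FC(F)[C:2]#[N+:5][S-:6].C1COC([C:8]#[N:1])O1>>FC(F)[c:2]1[n:5][s:6][c:8](C2OCCO2)[n:1]1`. The step drawn here, read from left to right, is a 1,3-dipolar cycloaddition of a nitrile sulfide to a nitrile.

Start with the first molecule on the left. C2 carries a difluoromethyl group, whose carbon holds two fluorines and one hydrogen, and C2 is triple-bonded to N5. N5 has a formal positive charge and is bonded to S6, which has a formal negative charge. What is its partner? A nitrile, with C8 triple-bonded to N1. C8 is attached to a carbon of a dioxolane ring, the carbon that stands between the two ring oxygens and holds one hydrogen. Now the right side: what stands there? One molecule, with a five-membered ring of C2, N5, S6, C8 and N1, and with no formal charge on N5 or S6. Which bonds are new? C2-N1 forms, joining the carbon of the first molecule to the nitrogen of the nitrile, and S6-C8 forms, joining the sulfur to the nitrile carbon. Which bonds are gone? None between the labelled atoms: C2-N5 and N1-C8, triple on the left, are bonds of the ring on the right.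

All energies are electronic energies in the gas phase; each reaction energy is taken between the separate, relaxed molecules of the two sides; only the level of the energy changes: the geometries are those of B3LYP-D3(BJ)/def2-SVP. From B3LYP/def2-SVP to B3LYP-D3(BJ)/def2-SVP this step's reaction energy goes from -54.1 kcal/mol to -60.9 kcal/mol: a shift of -6.8 kcal/mol. For this class (61 counted steps), shifts run from -7.8 kcal/mol to -5.9 kcal/mol in eight cases of ten, with a median of -7.0 kcal/mol; this step, one of those counted, lies inside that span. Given a further step of the class, take 7.0 kcal/mol off the value at B3LYP/def2-SVP, and the result estimates its reaction energy at B3LYP-D3(BJ)/def2-SVP, give or take 1.1 kcal/mol, as far as that span reaches from the median; what the margin covers is the shift's spread among the counted steps, not the error of either level. On this step: -54.1 kcal/mol less 7.0 kcal/mol gives -61.1 kcal/mol; at B3LYP-D3(BJ)/def2-SVP the calculation gives -60.9 kcal/mol; the difference, 0.2 kcal/mol, is inside the margin.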